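`C/[C:9](CC#N)=[S+:8]\[O-:3].FC(F)(F)[C:1]#[CH:4]>>C[C@@:9]1(CC#N)[S:8][O:3][C:1](C(F)(F)F)=[CH:4]1`

`C/[C:9](C1OCCO1)=[S+:8]\[O-:3].FC(F)(F)[C:1]#[CH:4]>>C[C@@:9]1(C2OCCO2)[S:8][O:3][C:1](C(F)(F)F)=[CH:4]1`

One class holds both reactions shown: taken from left to right as drawn, either one is a 1,3-dipolar cycloaddition of a sulfine (a thiocarbonyl oxide) to an alkyne.

The cyanomethyl member and the 1,3-dioxolan-2-yl member share the same alkyne on the left-hand side, with the trifluoromethyl group on C1 and a hydrogen on C4. They also share the same sulfine core: C9 carries a methyl group and is double-bonded to S8, and S8, drawn with a positive charge, holds O3, drawn with a negative charge. On the right-hand side of each reaction stands one molecule, a ring of five atoms running C9, S8, O3, C1, C4 and back to C9, with those formal charges gone. Every atom of the two molecules on the left is in that one product. Two bonds are new: C9-C4 and O3-C1. C9-S8 drops to a single bond, and C4-C1 drops to a double bond.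

The one thing changed from member to member is the remaining group on C9: cyanomethyl in one reaction, 1,3-dioxolan-2-yl in the other. C9 is an atom whose bonds change, so the group stands directly on a reacting atom. On the left-hand side it sits on the sulfine carbon, next to S8. On the right-hand side it sits on a ring carbon whose ring neighbours are S8 and C4. In the cyanomethyl member a methylene links the cyano group to C9, which places the cyano group further off. In the 1,3-dioxolan-2-yl member the carbon between the two ring oxygens is the atom bonded to C9.

Only the level changes; the reaction energies stay electronic and in the gas phase; for both members the reaction energy is taken between the separate, relaxed molecules of the two sides, right-hand side less left-hand side; a difference of 1.0 kcal/mol or less is too close to call; above that, the lower reaction energy is the more negative or less positive one; at neither level is a structure relaxed again: reactants and products stand as optimised at B3LYP-D3(BJ)/def2-SVP.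

The cyanomethyl member's reaction energy at B3LYP-D3(BJ)/def2-SVP amounts to -65.0 kcal/mol, the 1,3-dioxolan-2-yl member's to -68.2 kcal/mol, so that the 1,3-dioxolan-2-yl member lies 3.2 kcal/mol lower.

Taken at ωB97M-V/def2-TZVP, the reaction energy is -54.3 kcal/mol in the cyanomethyl member's case and -56.9 kcal/mol in the 1,3-dioxolan-2-yl member's, so that the 1,3-dioxolan-2-yl member lies 2.6 kcal/mol lower.

Run the 1,3-dioxolan-2-yl member's reaction forwards and the cyanomethyl member's backwards, on paper: the energy of that exchange is the 1,3-dioxolan-2-yl member's reaction energy less the cyanomethyl member's.

Putting ωB97M-V/def2-TZVP in place of B3LYP-D3(BJ)/def2-SVP shifts the cyanomethyl member's reaction energy by +10.7 kcal/mol and the 1,3-dioxolan-2-yl member's by +11.3 kcal/mol: the difference goes from -3.2 kcal/mol to -2.6 kcal/mol, a change of 0.6 kcal/mol.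

In this class, where 566 pairs of 461 reactions are counted, signs aside, the median is 11.6 kcal/mol for a reaction energy's shift and 0.6 kcal/mol for a difference's change, and 1.8 kcal/mol bounds the change in eight pairs out of ten; a lower member is named at B3LYP-D3(BJ)/def2-SVP in 435 pairs; at ωB97M-V/def2-TZVP that member stays lower in 374, gives way in none, and the call is too close in 61; this pair was itself counted.

For a pair of the class that was not counted, take the difference at ωB97M-V/def2-TZVP to be its value at B3LYP-D3(BJ)/def2-SVP: within 1.8 kcal/mol of that value eight times out of ten; in 374 of the 435 ranked pairs the lower member stays the same; one reaction energy alone shifts by 11.6 kcal/mol in the median, at least double the 0.6 kcal/mol of a difference; what is measured is the change of level, not the error of either level.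

For this pair the rule is off by 0.6 kcal/mol, a miss within the 1.8 kcal/mol that covers eight pairs in ten; the ranking is the same both times: the 1,3-dioxolan-2-yl member lies lower at B3LYP-D3(BJ)/def2-SVP and at ωB97M-V/def2-TZVP.

How often such an estimate holds was counted on some computed cases of the class; for further cases it may hold less often.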